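`[cH:2]1[cH:9][n:1][n:5][cH:11][n:8]1.[CH2:7]=[CH2:10]>>[CH:2]1=[N:8][C@@H:11]2[N:5]=[N:1][C@H:9]1[CH2:7][CH2:10]2`

`[cH:2]1[cH:9][n:1][n:5][cH:11][n:8]1.CC(=O)O[CH:10]=[CH2:7]>>CC(=O)O[C@@H:10]1[C@@H:11]2[N:5]=[N:1][C@@H:9]([CH:2]=[N:8]2)[CH2:7]1`

The two reactions shown share their class: either one, taken from left to right as drawn, is a Diels-Alder reaction of an azine with an alkene or allene.

Both members start from the same six-membered ring, with C2, C9, N1, N5, C11 and N8 in that order around it: three carbons and three nitrogens. Beside that ring on each left-hand side stands an alkene with its double bond between C7 and C10. In the hydrogen member this alkene is ethene, and in the acetoxy member it is vinyl acetate. Each right-hand side is one bridged bicyclic molecule. C9 and C11 are its bridgeheads, linked by three two-atom bridges: N1 and N5, C2 and N8, C7 and C10. Two new bonds appear on the right: C9-C7 and C11-C10 form. The alkene double bond is gone, as C7-C10 drops to a single bond. C9-N1, N5-C11, C2-C9 and C11-N8 each drop to a single bond, while N1-N5 and C2-N8 each rise to a double bond. The one group changed is on C10: a hydrogen in the hydrogen member, and in the acetoxy member an acetoxy group joined through its oxygen. It sits directly on an atom whose bonds change, on both sides of the reaction. On the left C10 is double-bonded to C7, and on the right C10 is bonded to C7 and C11.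

Lower means more negative or less positive, and a lower member is named only where the two differ by more than 1.0 kcal/mol; for both members the reaction energy is taken between the separate, relaxed molecules of the two sides, right-hand side less left-hand side; neither the level nor the medium changes: each number is a reaction energy at B3LYP-D3(BJ)/def2-SVP in the gas phase; the same structures, optimised at B3LYP-D3(BJ)/def2-SVP, are used for both kinds of energy, and the harmonic frequencies come from that level; in the zero-point-corrected energy each molecule's electronic energy is raised by the zero-point energy of its harmonic vibrations.

In electronic energy the hydrogen member shows a reaction energy of -18.0 kcal/mol, the acetoxy member one of -14.7 kcal/mol: the hydrogen member is lower in reaction energy by 3.3 kcal/mol.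

The reaction energies in the zero-point-corrected energy are -13.0 kcal/mol (the hydrogen member) and -10.5 kcal/mol (the acetoxy member), so that the hydrogen member lies 2.5 kcal/mol lower.

Run the acetoxy member's reaction forwards and the hydrogen member's backwards, on paper: the energy of that exchange is the acetoxy member's reaction energy less the hydrogen member's.

On going from electronic energy to the zero-point-corrected energy the reaction energy of the hydrogen member shifts by +5.0 kcal/mol, the one of the acetoxy member by +4.2 kcal/mol; with its sign, the difference is +3.3 kcal/mol before and +2.5 kcal/mol after the change, 0.8 kcal/mol apart.

For this class the count runs over 319 pairs, which draw on 277 reactions: signs aside, the median is 4.3 kcal/mol for a reaction energy's shift and 0.3 kcal/mol for a difference's change, and 0.6 kcal/mol bounds the change in eight pairs out of ten; a lower member can be named in electronic energy in 233 pairs: in the zero-point-corrected energy the same member is lower in 214, the other in none, and the call is too close in 19; this pair is one of the pairs counted for the class.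

If a pair is a new one of this class, the difference in the zero-point-corrected energy can be put equal to the one in electronic energy, a rule that is off by 0.6 kcal/mol or less eight times out of ten; the ranking is kept in 214 of 233 ranked pairs; single reaction energies are shifted at least twice as much, 4.3 kcal/mol against 0.3 kcal/mol in the median; what is measured is the change of the kind of energy, not the error of the harmonic treatment.

Held against that rule, this pair's difference changes by 0.8 kcal/mol, outside the rule's 0.6 kcal/mol; the hydrogen member stays the lower member, in electronic energy and in the zero-point-corrected energy.

How often such an estimate holds was counted on some computed cases of the class; for further cases it may hold less often.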